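The forecaster could see the drawn molecules and the list of bonds that change, and nothing that a calculation delivers: no length, no energy, no bond order. The reactants are the amine `CC(C)(C)C[NH2:6]` and the enal `C=[CH:9][CH:3]=O`; the products are the formamide `CC(C)(C)C[NH:6][CH:3]=O` and ethene, `C=[CH2:9]`. Between these pictures N6-C3 forms and H6-C9 forms, while N6-H6 breaks and C3-C9 breaks. The four reacting atoms make a ring of four atoms at the transition state.

From that alone, the forecaster reasoned that a tight four-membered arrangement with nothing to relay the proton should be costly. It reasoned that a carbon-carbon single bond has to be cut, and that its carbon would be a poor leaving group until the proton reaches it. The forecaster thought the vinyl carbon would carry developing negative charge better than an alkyl carbon would. It expected some energy to be released overall, and it thought this would give little help at the top. The barrier was therefore expected to be high.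

On geometry, the forecaster pictured the nitrogen-carbon bond as largely made at the transition state. The main event would then be the handing over of the proton along with the carbon-carbon cleavage. The breaking carbon-carbon bond was expected to be stretched markedly beyond a normal single bond. The hydrogen was expected to lie between nitrogen and carbon, somewhat nearer to the nitrogen. Weighing one bond thought to be almost complete against two thought to be in mid-change, the forecaster judged that the transition state would be central.

Bond orders (Wiberg, IAO basis) and IAO charges are ours, at B3LYP-D3(BJ)/def2-SVP on the geometries of the RGD1 data set. The saddle point and the energies are that set's own: electronic energies at B3LYP-D3/TZVP in the gas phase, each side as the set optimised it, each molecule on its own. The set assigned the saddle point to this reaction with a trained classifier, and it reports no path followed from it at a DFT level.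

The geometry of the four-atom ring comes before the energies. The hydrogen being handed over sits between its two partners, with N6-H6 measuring 1.21 Å at the transition state and H6-C9 measuring 1.49 Å. For the new bond to carbon, the forecast of 1.50 Å for H6-C9 was 0.01 Å too long, which counts as a hit. The optimised saddle point has N6-C3 measuring 1.60 Å, and the bond to the departing vinyl group appears as C3-C9 measuring 2.13 Å. About that stretch: the forecast of 1.95 Å for C3-C9 was 0.18 Å too short.

Bond orders tell how much of each bond is there. On the forming side, the bond order of N6-C3 at the transition state, 0.76, is larger than that of H6-C9, 0.31. On the breaking side, the bond order of C3-C9 at the transition state, 0.36, is smaller than that of N6-H6, 0.49. As shares of the whole change, N6-C3 stands at 61% of its change in bond order at the transition state, and C3-C9 stands at 66% of its change in bond order. For the two bonds to hydrogen, N6-H6 stands at 47% of its change in bond order, and H6-C9 stands at 33% of its change in bond order. On average the four forming and breaking bonds stand at 52% of their change in bond order. The four changes come with a synchronicity of 0.85 at the transition state. As to where the saddle point lies between the two sides, the blind forecast that the transition state would be central holds: this is a central transition state.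

Now the energies. The two sides differ by a -13.6 kcal/mol reaction energy. The way back from formamide and ethene has a reverse barrier of 75.3 kcal/mol above the separate products. In the forward direction the calculation gives a barrier of 61.7 kcal/mol above the separate reactants. The blind forecast of 55.0 kcal/mol for the barrier was 6.7 kcal/mol too low.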